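`C/[C:5]([CH:4]=O)=[C:2](\N)[CH:7]=O`

A: The bonds to deal with are these. C7-C4 forms, while C2-C7 breaks and C5-C4 breaks. The starting molecule is `C/[C:5]([CH:4]=O)=[C:2](\N)[CH:7]=O`.

B: Where do the groups sit?

A: C5 carries a methyl group and the formyl carbon C4. C2 carries an amino group and the formyl carbon C7. C2 and C5 are joined by a double bond as drawn.

B: So both formyl groups leave the alkene carbons and join each other. What is left?

A: The two formyl carbons end up as `O=CC=O`. The remainder is `C[C:5]#[C:2]N`, in which C2 and C5 are drawn with a triple bond.

B: And the saddle point?

A: There the reacting atoms C2, C5, C4 and C7 form a ring of four atoms.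

B: Then the open questions. How high is the barrier for this step? How far does its value depend on the level chosen for the energy? What does the reaction energy come to at each level?

A: A word on conventions comes ahead of any energy. Throughout our talk, the level is B3LYP-D3(BJ)/def2-SVP in the gas phase and the energies are given in electronic energy, unless something else is named; a barrier is counted from the minimum at the reactant end of the path.

B: Were the structures optimised again for the other levels?

A: They were kept; every other level is a single point on the optimised saddle point and minima. For the climb out of the reactant minimum, with the saddle point and the minima on both sides kept as optimised at B3LYP-D3(BJ)/def2-SVP, the barrier in electronic energy above the minimum at the reactant end of the path in the gas phase comes to 96.4 kcal/mol at B3LYP-D3(BJ)/def2-SVP, 95.9 kcal/mol at B3LYP/def2-SVP, 94.4 kcal/mol at M06-2X/def2-TZVP and 93.9 kcal/mol at ωB97M-V/def2-TZVP.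

B: Now the reaction energies, in the same order of levels.

A: At the geometry's own level the calculation has a 53.3 kcal/mol reaction energy in electronic energy between the minima at the two ends of the path at B3LYP-D3(BJ)/def2-SVP in the gas phase. Next stands a 52.4 kcal/mol reaction energy in electronic energy between the minima at the two ends of the path at B3LYP/def2-SVP//B3LYP-D3(BJ)/def2-SVP in the gas phase.

B: And the two remaining levels?

A: One of them yields a 47.3 kcal/mol reaction energy in electronic energy between the minima at the two ends of the path at M06-2X/def2-TZVP//B3LYP-D3(BJ)/def2-SVP in the gas phase. The other yields a 49.5 kcal/mol reaction energy in electronic energy between the minima at the two ends of the path at ωB97M-V/def2-TZVP//B3LYP-D3(BJ)/def2-SVP in the gas phase.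

B: Back to the barrier. What are the shifts against the geometry's own level, one by one?

A: To begin, going from B3LYP-D3(BJ)/def2-SVP to B3LYP/def2-SVP//B3LYP-D3(BJ)/def2-SVP, in electronic energy in the gas phase, moves the barrier, counted from the minimum at the reactant end of the path, by 0.4 kcal/mol, which counts as about the same.

B: Go on.

A: Then, going from B3LYP-D3(BJ)/def2-SVP to M06-2X/def2-TZVP//B3LYP-D3(BJ)/def2-SVP, in electronic energy in the gas phase, lowers the barrier, counted from the minimum at the reactant end of the path, by 1.9 kcal/mol.

B: And the remaining one?

A: Finally, going from B3LYP-D3(BJ)/def2-SVP to ωB97M-V/def2-TZVP//B3LYP-D3(BJ)/def2-SVP, in electronic energy in the gas phase, lowers the barrier, counted from the minimum at the reactant end of the path, by 2.5 kcal/mol.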